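`O=[C:3]1[CH:7]=[C:9](c2ccccc2)[C@@H:1]1Oc1ccccc1>>O=[C:3]=[CH:7]/[C:9](c1ccccc1)=[CH:1]\Oc1ccccc1`

`O=[C:3]1[CH:7]=[C:9](c2ccccc2)[C@@H:1]1C(F)(F)F>>O=[C:3]=[CH:7]/[C:9](c1ccccc1)=[CH:1]\C(F)(F)F`

One class holds both reactions shown: taken from left to right as drawn, either one is an electrocyclic ring opening of a cyclobutenone to a vinylketene.

The phenoxy member and the trifluoromethyl member share one skeleton on the left-hand side: a four-membered carbon ring with a carbonyl oxygen on one ring carbon, a phenyl group on another, and a double bond between two of the ring carbons. The labels run round that ring as C3, C7, C9, C1: C3 carries the oxygen, C7 a hydrogen, C9 the phenyl group, and C1 a hydrogen and the varied group, with C1 joined back to C3. On the right-hand side of each reaction stands an open chain in which C3, C7, C9 and C1 lie in that sequence, with the oxygen at one end on C3 and the varied group at the other end on C1. The same changes apply to both members. The bond C3-C1 breaks, and the ring is gone. C3-C7 rises to a double bond. C9-C1 rises to a double bond. C7-C9 drops to a single bond. The one group that differs is the substituent on C1: a phenoxy group, joined through its oxygen, in the phenoxy member, and a trifluoromethyl group, joined through its carbon, in the trifluoromethyl member. On both sides of both reactions this group stands directly on C1, an atom whose bonds change.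

Either member's reaction energy is a difference between the reactant and the product, each at its lowest located minimum: right-hand side less left-hand side; the same structures, optimised at B3LYP-D3(BJ)/def2-SVP, are used for both kinds of energy, and the harmonic frequencies come from that level; two reaction energies within 1.0 kcal/mol of each other are too close to call; otherwise the more negative one is named as the lower; what is compared throughout is the reaction energy at B3LYP-D3(BJ)/def2-SVP in the gas phase; a molecule's zero-point-corrected energy takes in, beside the electronic energy, the energy that its harmonic vibrations keep at absolute zero.

The phenoxy member has a reaction energy of -2.3 kcal/mol in electronic energy, the trifluoromethyl member one of 0.9 kcal/mol; the difference comes to 3.2 kcal/mol, and the lower value belongs to the phenoxy member.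

For the reaction energy in the zero-point-corrected energy the calculation returns -3.6 kcal/mol for the phenoxy member and -0.3 kcal/mol for the trifluoromethyl member: a difference of 3.3 kcal/mol, and the phenoxy member lies lower.

The trifluoromethyl member's reaction energy less the phenoxy member's equals the energy of an exchange on paper, in which the trifluoromethyl member's reaction runs forwards and the phenoxy member's backwards.

From electronic energy to the zero-point-corrected energy, -1.3 kcal/mol is the shift of the phenoxy member's reaction energy and -1.2 kcal/mol that of the trifluoromethyl member's; with its sign, the difference is +3.2 kcal/mol before and +3.3 kcal/mol after the change, 0.1 kcal/mol apart.

From 256 reactions of this class 275 pairs were formed and counted: signs aside, the median is 1.1 kcal/mol for a reaction energy's shift and 0.2 kcal/mol for a difference's change, and 0.4 kcal/mol bounds the change in eight pairs out of ten; of 198 pairs with a lower member in electronic energy, that member is still the lower in the zero-point-corrected energy in 193, the other one in none, and the call is too close in 5; this pair was itself counted.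

If the pair is a new one of this class, the difference in electronic energy is kept as the estimate in the zero-point-corrected energy, with 0.4 kcal/mol either way covering eight cases out of ten; the lower member stays the lower in 193 of 198 pairs that can be ranked; single reaction energies are shifted at least twice as much, 1.1 kcal/mol against 0.2 kcal/mol in the median; the 0.4 kcal/mol reflects how the differences scatter, not how accurate the harmonic treatment is.

This pair's own difference changes by 0.1 kcal/mol between the two settings, within the rule's 0.4 kcal/mol; in electronic energy as in the zero-point-corrected energy, the lower reaction energy belongs to the phenoxy member.

How often such an estimate holds was counted on some computed cases of the class; for further cases it may hold less often.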